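Two oxygen-bearing groups flank the reacting atoms in `COC[CH2:5][C:7][O:8]C>>COC/[CH:5]=[CH:7]/[O:8]C`: a methoxy group sits directly on C7 through O8, and a methoxymethyl group sits on C5. As drawn, from left to right, this step is a 1,2-shift of hydrogen in a singlet carbene. The reactant `C[O:8][C:7][CH2:5]COC` is an open chain of five carbon atoms and two oxygen atoms, and each end of that chain is a methyl group capping an oxygen. Its carbene centre is C7, which carries two neighbours and no hydrogen: O8 on one side and C5 on the other. C5 is a methylene carbon, bearing H5, a second hydrogen, C7 and the methylene carbon of the methoxymethyl group. The second ether oxygen lies two bonds away from C5 and stands on none of the bonds that change, and the same goes for both methyl groups. H5 starts on C5, directly next to the carbene centre, so the atom that moves has a single bond to cross. H5-C5 breaks and H5-C7 forms, while the second hydrogen stays on C5. C5-C7 rises to a double bond. The two species are isomers, and the chain of carbon and oxygen atoms runs in the same sequence on both sides of the arrow; H5 alone changes its partner. New in the product `C[O:8]/[CH:7]=[CH:5]/COC` is the double bond between C5 and C7, where C7 now bears the former H5 and the methoxy group and C5 bears one hydrogen and the methoxymethyl group, the two groups drawn trans across that double bond. Counted from the reactant at its lowest located minimum: electronic energies, gas phase, geometries from B3LYP-D3(BJ)/def2-SVP throughout. This step's barrier reads 22.0 kcal/mol at B3LYP/def2-SVP and 22.3 kcal/mol at B3LYP-D3(BJ)/def2-SVP, a move by +0.3 kcal/mol. Of its class 117 steps are computed alike: for them that move has a median of +0.3 kcal/mol, and eight of ten lie between 0.0 kcal/mol and +1.3 kcal/mol: this step lies inside that span. A small median move, +0.3 kcal/mol: what counts on a next step of this class computed alike is the allowance, 1.0 kcal/mol around the barrier at B3LYP/def2-SVP with the median added: it held in eight of ten or more of these steps. For this step too the sum came within the allowance: 22.3 kcal/mol, 0.0 kcal/mol from its barrier at B3LYP-D3(BJ)/def2-SVP; without the median added the miss is 0.3 kcal/mol; this step is itself among the 117 steps counted.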